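Both reactions start from a four-membered ring that carries a trifluoromethyl group, and both end as an open-chain ketone. The isopropyl case is drawn as `CC(C)[C@H:1]1[CH:5]=[C:2](C(F)(F)F)[O:4]1>>CC(C)/[CH:1]=[CH:5]/[C:2](C(F)(F)F)=[O:4]`, the cyclopropyl case as `FC(F)(F)[C:2]1=[CH:5][C@@H:1](C2CC2)[O:4]1>>FC(F)(F)[C:2](/[CH:5]=[CH:1]/C1CC1)=[O:4]`. In each, the ring holds O4, C1, C5 and C2, the trifluoromethyl group stands on C2, and one bond breaks: O4-C1. Along the way C2-C5 drops to a single bond, C5-C1 rises to a double bond and O4-C2 rises to a double bond.

The one thing that differs is the group on C1, isopropyl in one reaction and cyclopropyl in the other. C1 is the carbon that loses its bond to O4, and the swapped group sits directly on it, right at the reacting atoms and not out at the edge of the molecule. What does that swap do to the barrier? Does the breaking bond look any different at the top of the climb? Where does each reaction finish?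

To keep the energies straight, the setting, unless another is named: electronic energy, ωB97M-V/def2-TZVP//B3LYP-D3(BJ)/def2-SVP, the gas phase; a barrier is measured from the reactant at its lowest located minimum. In the calculation, from the cyclopropyl member to the isopropyl member the barrier in electronic energy above the reactant at its lowest located minimum at ωB97M-V/def2-TZVP//B3LYP-D3(BJ)/def2-SVP in the gas phase goes up by 5.4 kcal/mol, from 20.4 kcal/mol to 25.8 kcal/mol.

Next I go to the two transition states. The bond to ask about is O4-C1, the one on the carbon carrying the swapped group. How stretched is it in each member at that point? Looking at the optimised structures, O4-C1 at the transition state of the cyclopropyl member, 1.99 Å, and that bond at the transition state of the isopropyl member, 2.01 Å, are about the same. As for how far the bonds have moved along the path, the bond orders are of Wiberg's kind, in the IAO basis, at B3LYP-D3(BJ)/def2-SVP. The transition state is central in both members.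

Then the finish line, the open-chain ketone in each case. Comparing the two finishes, the reaction energy in electronic energy between the reactant and the product, each at its lowest located minimum at ωB97M-V/def2-TZVP//B3LYP-D3(BJ)/def2-SVP in the gas phase for the cyclopropyl member, -26.4 kcal/mol, is lower than that for the isopropyl member, -23.5 kcal/mol. Back to the barriers with the geometry calculation itself, the barrier in electronic energy above the reactant at its lowest located minimum at B3LYP-D3(BJ)/def2-SVP in the gas phase for the isopropyl member, 22.9 kcal/mol, is higher than that for the cyclopropyl member, 17.5 kcal/mol.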